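`Br[C:3]#[N+:9][O-:4].C[C:5](C)=[CH:8]c1ccccc1`

One partner is a chain that starts at a bromine atom: C3 carries the bromine and is triply bonded to N9, and N9, with a formal positive charge, is singly bonded to O4, with a formal negative charge. The other partner is an alkene whose two carbons carry different groups: C5 carries two methyl groups, while C8 carries one hydrogen and a phenyl ring. Written out, the reaction is `Br[C:3]#[N+:9][O-:4].C[C:5](C)=[CH:8]c1ccccc1>>C[C:5]1(C)[O:4][N:9]=[C:3](Br)[C@H:8]1c1ccccc1`.

As drawn, from left to right, this step is a 1,3-dipolar cycloaddition of a nitrile oxide to an alkene.

Reading the two sides against each other, two bonds form: C3-C8 joins the carbon with the bromine to the carbon with the phenyl ring, and O4-C5 joins the oxygen to the carbon with the two methyl groups. C8-C5 drops to a single bond. C3-N9 is drawn triple on the left and double on the right. The product holds a ring of five atoms. In that ring the bromine stays on C3, the two methyl groups stay on C5, and the phenyl ring stays on C8, which is drawn with a defined configuration.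

For what comes, energies are given in electronic energy at B3LYP-D3(BJ)/def2-SVP in the gas phase, unless something else is named, and a barrier is counted from the complex of the two partners. Bond orders are Wiberg bond orders in the IAO basis.

How far apart are C3 and C8, and O4 and C5, at the opening of the stretch, and where does the energy stand there? 2% into the stretch of the path in which the bonds change, the electronic energy at B3LYP-D3(BJ)/def2-SVP in the gas phase stands at 9.2 kcal/mol above the complex of the two partners; C3-C8 is 2.54 Å long (bond order 0.06), O4-C5 is 2.64 Å long (0.05).

Where along that stretch does the transition state lie? The transition state comes at 25% of the stretch of the path in which the bonds change.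

How far have the bond changes come there? Judged by how far the bond changes have come at the transition state, 22% on average (under 40% early, over 60% late), the transition state is early; the per cent of the stretch says where it lies on the way, which is another measure.

How high does this saddle point stand? The calculation gives the step a 12.9 kcal/mol barrier in electronic energy above the complex of the two partners at B3LYP-D3(BJ)/def2-SVP in the gas phase. Beside it stands a 15.7 kcal/mol barrier in electronic energy above the complex of the two partners at ωB97M-V/def2-TZVP//B3LYP-D3(BJ)/def2-SVP in the gas phase.

The path runs in one stage.

How long are C3-C8 and O4-C5 near the close of the stretch, what are their bond orders, and where does the energy stand there? 97% into the stretch of the path in which the bonds change, the electronic energy at B3LYP-D3(BJ)/def2-SVP in the gas phase stands at 33.5 kcal/mol below the complex of the two partners; C3-C8 is 1.56 Å long (bond order 0.95), O4-C5 is 1.64 Å long (0.80). The point at 97% of that stretch is not the path's end: its energy stands 10.4 kcal/mol above the minimum at the product end of the path. The path has a reaction energy in electronic energy between the minima at the two ends of the path at B3LYP-D3(BJ)/def2-SVP in the gas phase that comes to -43.9 kcal/mol. This step's reaction energy is better taken from ωB97M-V/def2-TZVP, which on the same geometries gives -54.5 kcal/mol.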